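Bonds to make and break, by label, in `Brc1ccc(C[C:8]#[CH:3])cc1.C[B:9](Cl)[Cl:4]>>C[B:9](Cl)/[CH:3]=[C:8](/Cc1ccc(Br)cc1)[Cl:4]`: C3-B9 and C8-Cl4 form, and B9-Cl4 breaks. The step drawn here, read from left to right, is a haloboration of an alkyne, boron and the halogen adding to one side over four centres. The alkyne is a terminal one, with C3-C8 as its triple bond. C3 is its end carbon and carries a hydrogen, and C8, the inner carbon, carries a methylene group. That methylene joins the triple bond to a benzene ring, and the ring has a bromine para to the methylene. The other molecule is a boron compound with three groups on B9: a methyl group, Cl4 and a second chlorine. B9 has no fourth group as drawn. In the product C3-C8 is a double bond, C3 bears B9 and hydrogen, and C8 bears Cl4 and the methylene. B9 now bears C3, the methyl group and the second chlorine, and B9 and Cl4 stand cis across the double bond. Electronic energies in the gas phase, barriers from the separated molecules; both levels on geometries from B3LYP-D3(BJ)/def2-SVP. This step's barrier is 16.3 kcal/mol at M06-2X/def2-TZVP and 13.4 kcal/mol at ωB97M-V/def2-TZVP: it moves by -2.9 kcal/mol. For that change the class's median is -2.4 kcal/mol over 53 steps computed alike; eight of ten lie between -3.1 kcal/mol and -1.9 kcal/mol; this step lies inside that span. The barrier at ωB97M-V/def2-TZVP of a next step computed alike is estimated by its barrier at M06-2X/def2-TZVP with the class's median added, give or take 0.7 kcal/mol: eight of ten or more of the counted steps lay inside. This step's own two misses: 2.9 kcal/mol with nothing added, 0.5 kcal/mol with the median added (13.9 kcal/mol against 13.4 kcal/mol); the second is within the allowance. The 53 steps counted include this step.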